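The question is what the step `C[NH:6][CH3:5].C/[N:9]=[CH:2]/C>>C[N:9]([C@H:2](C)[NH:6]C)[CH3:5]` does to its reacting atoms, and how high its barrier stands. The answer starts from the structures. The reactants are dimethylamine, `C[NH:6][CH3:5]`, a secondary amine, and an imine, `C/[CH:2]=[N:9]/C`. In the amine, N6 bears a hydrogen and two methyl groups, and C5 is the carbon of one of those groups. In the imine, C2 bears a hydrogen and a methyl group, N9 bears a methyl group, and a double bond joins C2 to N9. Both molecules are neutral and open-chain as drawn. The bonds that change in this step: two carbon-nitrogen bonds form, a carbon-nitrogen bond breaks and a carbon-nitrogen double bond becomes a single bond; the members of its class, steps that start from two molecules, drawn from a public data set and recomputed here, share this pattern. Of a structure only the changing bonds, and which of them have an atom in common, decide on membership; 10 non-hydrogen atoms is the largest member's size.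

The amine nitrogen N6 and the imine carbon C2 are the partners of the new bond C2-N6, which forms. The methyl carbon C5 is the other site of change: N9-C5 forms and C5-N6 breaks, in the same step. C2-N9 drops to a single bond. At the saddle point the reacting atoms C2, N6, C5 and N9 form a ring of four atoms. In the product, C2 is a stereocentre as drawn and bears a hydrogen, a methyl group and the two nitrogens N6 and N9. N9 now bears two methyl groups, one of them C5, while N6 bears a hydrogen, one methyl group and C2.

Measured from the separated molecules, the two barriers share one level, B3LYP-D3(BJ)/def2-SVP, which also gave geometries and harmonic frequencies; each gas counts as ideal, 1 atm, 298.15 K; in this class two molecules meet at the saddle point. The Gibbs free energy of activation is the electronic barrier plus the changes in zero-point energy and thermal enthalpy, plus the entropy term, which is minus the temperature times the change in entropy. This step's barrier is 68.4 kcal/mol in electronic energy and 80.4 kcal/mol in free energy: a correction of +12.0 kcal/mol. Taken alone the entropy term amounts to +12.4 kcal/mol; joining two freely moving molecules into one unit at the saddle point trades translation and rotation for vibration. 102 steps counted for the class: a median correction of +13.9 kcal/mol, four in five between +12.0 kcal/mol and +15.1 kcal/mol; this step's correction lies at the lower end of that range. With 13.9 kcal/mol added, the electronic barrier met the barrier in free energy within 1.9 kcal/mol in at least four of five counted steps; the same serves for a further step of the class. Here: 68.4 kcal/mol plus 13.9 kcal/mol makes 82.3 kcal/mol, against 80.4 kcal/mol computed: 1.9 kcal/mol apart, inside the margin.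

How often such an estimate holds was counted on some computed cases of the class; for further cases it may hold less often.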